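The question is which bonds change in this step, how far its barrier is corrected, and what margin belongs on a further step of its class.

In `C1CC12[CH:9]=[CH:5][CH:8]=[CH:7]2.C[C:2](C1CC1)=[S:1]>>C[C@@:2]1(C2CC2)[C@@H:9]2C3(CC3)[C@@H:7]([CH:8]=[CH:5]2)[S:1]1`, a spiro carbon carrying a cyclopropane ring is bonded to both C9 and C7, the two ends of the diene, and C2 carries a methyl group and a cyclopropyl group and is doubly bonded to S1.

As drawn, from left to right, this step is a hetero-Diels-Alder reaction of a diene with a thiocarbonyl compound.

The diene `[CH:5]1=[CH:9]C2([CH:7]=[CH:8]1)CC2` is a five-membered ring in which C9 and C5 share one double bond and C8 and C7 another. The thiocarbonyl compound `CC(=S)C1CC1` brings its carbon-sulfur double bond to the ends of that diene.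

C9-C2 forms and C7-S1 forms. C2-S1 drops to a single bond, C9-C5 and C8-C7 each drop to a single bond, and C5-C8 rises to a double bond.

New in the product `C[C@:2]1(C2CC2)[S:1][C@@H:7]2[CH:8]=[CH:5][C@H:9]1C21CC1` is a two-atom bridge of C2 and S1 across C9 and C7, and C2 now bears its methyl group, its cyclopropyl group, C9 and S1. The reacting atoms form a ring of six atoms at the saddle point, and the transition state is exo, with cyclopropyl as the reference group.

In this class two molecules meet at the saddle point; its barriers here are measured from the separated molecules, at B3LYP-D3(BJ)/def2-SVP, on that level's own geometries and harmonic frequencies, each gas ideal at 1 atm, 298.15 K. Zero-point energy, thermal enthalpy and entropy all change on the way up; the first two changes, and minus the temperature times the third, make the electronic barrier a free energy of activation. This step's correction, +15.1 kcal/mol, is the barrier in free energy, 22.7 kcal/mol, less the electronic barrier, 7.6 kcal/mol. The entropy term alone comes to +14.4 kcal/mol: at the saddle point two molecules move as one unit, and free motion has turned into vibration. +14.7 kcal/mol is the median correction over 148 of the class's steps, and +13.8 kcal/mol to +15.8 kcal/mol holds four in five of them; the step told here lies inside that range. For a further step of the class: its electronic barrier plus 14.7 kcal/mol, margin 1.1 kcal/mol: enough in at least four of five counted steps. The rule's answer for this step is 22.3 kcal/mol, the calculated barrier 22.7 kcal/mol; they part by 0.4 kcal/mol: inside the margin.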